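`Fc1ccc(/[CH:3]=[S+:4]/[O-:5])cc1.CS[CH:2]=[CH2:9]>>CS[C@@H:2]1[C@H:3](c2ccc(F)cc2)[S:4][O:5][CH2:9]1`

`Fc1c(F)c(F)c(/[CH:3]=[S+:4]/[O-:5])c(F)c1F.CS[CH:2]=[CH2:9]>>CS[C@H:2]1[C@@H:3](c2c(F)c(F)c(F)c(F)c2F)[S:4][O:5][CH2:9]1`

One class holds both reactions shown: taken from left to right as drawn, either one is a 1,3-dipolar cycloaddition of a sulfine (a thiocarbonyl oxide) to an alkene.

The one change between the two structures is the aryl group on C3: a 4-fluorophenyl group in the 4-fluorophenyl member, a pentafluorophenyl group in the pentafluorophenyl member. On the left-hand side of each reaction stand two molecules. One is the sulfine, in which C3 carries a hydrogen and the aryl group and is double-bonded to S4, and S4 is bonded to O5, with a formal plus charge on S4 and a formal minus charge on O5. The other is the alkene, with a double bond between C2 and C9 and a methylthio group on C2; C9 is the methylene end. On the right-hand side of each stands one molecule, a five-membered ring running C2, C3, S4, O5, C9 and back to C2, with no formal charges. Two bonds are new in both members: C3-C2 forms and O5-C9 forms. C3-S4 drops to a single bond, and C2-C9 drops to a single bond. The changed group sits directly on C3, one of the atoms whose bonds change, on both sides of the reaction; on the right-hand side C3 is a ring carbon between C2 and S4. The fluorines are further off. The phenyl carbon bonded to C3 carries none; the 4-fluorophenyl group has its single fluorine on the phenyl carbon opposite that one, and the pentafluorophenyl group has one on each of the other five phenyl carbons.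

The reaction energies compared are electronic ones, for the gas phase; at neither level is a structure relaxed again: reactants and products stand as optimised at B3LYP-D3(BJ)/def2-SVP; either member's reaction energy is a difference between the separate, relaxed molecules of the two sides: right-hand side less left-hand side; a difference of 1.0 kcal/mol or less is too close to call; above that, the lower reaction energy is the more negative or less positive one.

Taken at B3LYP-D3(BJ)/def2-SVP, the reaction energy is -39.7 kcal/mol in the 4-fluorophenyl member's case and -37.6 kcal/mol in the pentafluorophenyl member's: a difference of 2.1 kcal/mol, and the 4-fluorophenyl member lies lower.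

The 4-fluorophenyl member has a reaction energy of -22.9 kcal/mol at B3LYP-D3(BJ)/def2-TZVP, the pentafluorophenyl member one of -20.1 kcal/mol; the two differ by 2.8 kcal/mol, with the 4-fluorophenyl member the lower.

Subtracting the 4-fluorophenyl member's reaction energy from the pentafluorophenyl member's gives the energy of a formal exchange: the pentafluorophenyl member's reaction forwards, the 4-fluorophenyl member's backwards.

The step from B3LYP-D3(BJ)/def2-SVP to B3LYP-D3(BJ)/def2-TZVP changes the reaction energy of the 4-fluorophenyl member by +16.8 kcal/mol and that of the pentafluorophenyl member by +17.5 kcal/mol; the difference reads +2.1 kcal/mol at B3LYP-D3(BJ)/def2-SVP and +2.8 kcal/mol at B3LYP-D3(BJ)/def2-TZVP and so changes by 0.7 kcal/mol.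

In this class, where 480 pairs of 376 reactions are counted, the median sizes are 18.3 kcal/mol for the shift of a reaction energy and 0.6 kcal/mol for the change of a difference; in eight pairs out of ten the change stays at 1.5 kcal/mol or less; a lower member is named at B3LYP-D3(BJ)/def2-SVP in 374 pairs; at B3LYP-D3(BJ)/def2-TZVP that member stays lower in 329, gives way in 2, and the call is too close in 43; this pair was itself counted.

For one more pair from the class, the difference at B3LYP-D3(BJ)/def2-SVP serves as the estimate at B3LYP-D3(BJ)/def2-TZVP, to within 1.5 kcal/mol eight times out of ten; the ranking is kept in 329 of 374 ranked pairs; for a single reaction energy the median shift is 18.3 kcal/mol, two times the difference's 0.6 kcal/mol or more; the counts compare one setting with the other and give no verdict on either level.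

Held against that rule, this pair's difference changes by 0.7 kcal/mol, within the rule's 1.5 kcal/mol; and the 4-fluorophenyl member keeps the lower reaction energy from B3LYP-D3(BJ)/def2-SVP to B3LYP-D3(BJ)/def2-TZVP.

How often such an estimate holds was counted on some computed cases of the class; for further cases it may hold less often.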